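`[RhH2+:7]<-1<-2(<-[P:4](CC[P:5]1(C(C)C)C(C)C)(C(C)C)C(C)C)(<-[OH:3]C)<-[CH:1]([C@@H]1[O:2]C(=N[C@H]1Sc1ccccc1)c1ccc(C)cc1)=[CH2:8]2`

The organic partner is a five-membered oxazoline ring that carries a vinyl group, and this vinyl group lies side-on on a rhodium centre, with C1 and C8 both reaching Rh7. The vinyl group stands on the ring carbon bonded to O2. The ring also bears a phenylthio group on the carbon bonded to its nitrogen, and a para-methylphenyl group on the carbon between that nitrogen and O2. The step reads as follows. `[RhH2+:7]<-1<-2(<-[P:4](CC[P:5]1(C(C)C)C(C)C)(C(C)C)C(C)C)(<-[OH:3]C)<-[CH:1]([C@@H]1[O:2]C(=N[C@H]1Sc1ccccc1)c1ccc(C)cc1)=[CH2:8]2>>[RhH+:7]<-1(<-[P:5](C(C)C)(C(C)C)CC[P:4]1(C(C)C)C(C)C)([C@H:1]([CH3:8])[C@H]1[C@@H](N=C(c2ccc(C)cc2)[O:2]1)Sc1ccccc1)<-[OH:3]C` What happens here is a hydride shift from a cationic rhodium dihydride to the end carbon of a bound alkene. At the start Rh7 holds bis(diisopropylphosphino)ethane and methanol. Behind both energies and geometries stands OrbMol v2, which is a neural network potential.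

In the drawing, the diphosphine closes a five-membered chelate ring through P4, P5 and the two methylene carbons of its backbone, and each phosphorus carries two isopropyl groups. Methanol sits on Rh7 through its oxygen, and its hydroxyl hydrogen is called H3 here. Two hydrogens lie on Rh7: H7, which travels, and an unlabelled one, which stays on the metal from start to end. In the end drawing, C8 is a methyl carbon and C1 carries a direct bond to Rh7. C8-H7 forms while Rh7-H7 and Rh7-C8 turn into an agostic contact.

The drawing leaves several matters open. Does the alkene have to turn before H7 can reach C8? The alkene starts lined up with the bond from Rh7 to H7, so no turn is in the barrier. What holds H7 after the shift? At the end H7 and C8 are held by Rh7 in an agostic contact, which the drawing omits. How far does H3 of the methanol stand from the ring oxygen O2 along the way? The distance H3···O2 is 1.8 Å at all three points.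

How far has H7 travelled from the metal at each point? Rh7-H7 passes from 1.58 Å in the starting form to 1.62 Å at the top of the barrier and to 1.84 Å in the final form. Where does C8 stand meanwhile? Rh7-C8 comes to 2.24 Å at the top of the barrier, against 2.26 Å in the starting form and 2.32 Å in the final form. In the final form C8-H7 measures 1.19 Å. No length is given for C8-H7 in the transition structure, where the method is less sure. What becomes of the alkene link and of the contact from the metal to C1? At the top of the barrier C1-C8 stands at 1.42 Å; it is 1.38 Å in the starting form and 1.50 Å in the final form. At the top of the barrier Rh7-C1 is 2.17 Å, in the final form 2.08 Å. At what distances do P4 and P5 stand from Rh7 during the shift? At the top of the barrier Rh7-P4 is 2.32 Å; it is 2.28 Å in the starting form and 2.36 Å in the final form. In the starting form Rh7-P5 is 2.40 Å, at the top of the barrier 2.36 Å, in the final form 2.26 Å.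

The energies rest on a corrected scale. OrbMol v2 approximates ωB97M-V/def2-TZVPD, and a small network taught at that level on like steps corrected its electronic energies. The complex is a singly charged cation, taken without a counterion. Barriers count from the starting minimum, in gas-phase electronic energy. The passage of H7 from Rh7 to C8 crosses a 2.7 kcal/mol barrier. One starting conformer underlies the barrier. One arrangement of the ligands was computed. The step ends 2.9 kcal/mol below its start. One barrier of the step, forward or back, lies near the method's error. The electronic energies hold no zero-point energy, and a hydrogen moves in this step. Just this step of the cycle was calculated.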